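In `CC(C)O[C:7]([CH2:5][CH2:9][CH:8]=[CH2:1])=[CH2:3]>>CC(C)O[C:7](=[CH2:5])[CH2:3][CH2:1][CH:8]=[CH2:9]`, one bond has to be made and one broken: C1-C3 forms and C5-C9 breaks. The carbons concerned make up a chain of six atoms, running C3, C7, C5, C9, C8, C1 in the reactant as drawn, with a double bond at each end of it: C3-C7 at one end, C1-C8 at the other. C1 and C3 are the two terminal methylene carbons, and C5 and C9 are the two methylene carbons in the middle of the chain. Each of C1 and C3 takes on a new bond to carbon and each of C5 and C9 gives one up, so the double bonds cannot stay where they are. On one side, C3-C7 drops to a single bond and C5-C7 rises to a double bond, which leaves C7 in a double bond with a new partner. On the other side, C1-C8 drops to a single bond and C8-C9 rises to a double bond. C7 carries the isopropoxy group on both sides of the arrow, and no bond of that group is among the changes. Read without labels, the product is the reactant over again: both sides are `C=CCCC(=C)OC(C)C`, a Cope rearrangement that returns the same constitution. The labels alone tell the two apart: C3 and C1 are now the middle pair of the chain, while C5 and C9 are the terminal methylene carbons. All of these changes belong to the same step, and in the calculation its saddle point has the reacting atoms in a ring of six atoms, a boat.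

Energies are electronic, at B3LYP-D3(BJ)/def2-SVP; the barrier is counted from the minimum at the reactant end of the path; each number in a solvent rests on single points at the gas-phase geometries and is set against the gas phase; 0.5 kcal/mol or less counts as about the same. The calculation finds a barrier of 40.2 kcal/mol in the gas phase for this step. With the conductor-like model, acetonitrile lowers the barrier by 0.5 kcal/mol; toluene lowers it by 0.2 kcal/mol: both count as about the same as in the gas phase. With SMD, acetonitrile lowers the barrier by 0.3 kcal/mol; toluene leaves it unchanged to the tenth of a kcal/mol: both count as about the same as in the gas phase. Which of the two continuum models is used, the conductor-like one or SMD, moves the barrier by no more than 0.5 kcal/mol for either solvent. The charges are IAO charges. The labelled atoms are the six carbons of the chain, C1, C3, C5, C7, C8 and C9, and at them C1-C3 forms, C5-C9 breaks, C8-C9 rises to a double bond, C5-C7 rises to a double bond, C1-C8 drops to a single bond and C3-C7 drops to a single bond. Signs aside, the labelled atoms bear about as much charge at the transition state as at the reactant end of the path. Take 100 steps computed alike whose labelled atoms bear about as much charge, signs aside, at the transition state: acetonitrile in the conductor-like model lowers the barrier in 51 of them, leaves it about the same in 33 and raises it in 16; this step is among the 33 with about the same barrier; in SMD acetonitrile leaves this step's barrier about the same.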